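Let us take this case from the side of somebody who had no numbers. What could the forecaster see? The drawn structures, the list of bonds that change, the method and the medium. What could it not see? Any length, any bond order, any energy of the calculation.

Here is the reaction: `O[CH3:3].C[CH:6]1[O:5][CH:4]1NO>>C[CH2:6][CH2:3]O.ON[CH:4]=[O:5]`. You have two reactants, `[CH3:3]O` and the three-membered ring `C[CH:6]1[O:5][CH:4]1NO`. In the ring, C6 carries a methyl group, and C4 carries the nitrogen that bears a hydroxyl group. Read the changes off the drawing. C3-C6 forms and C6-H3 forms. C3-H3 breaks, C6-C4 breaks and C6-O5 breaks. The products are `CCCO` and `[O:5]=[CH:4]NO`. In the second product C4-O5 is drawn as a double bond.

How did the reasoning go from there? The forecaster reasoned that the methanol carbon is neither an acidic nor a nucleophilic site. It reasoned that giving up a hydrogen there while a carbon-carbon bond is made would demand a tight arrangement of C3, H3 and C6. The forecaster pictured C6 shedding two bonds while taking on two, and it thought that the ring would have to open as the new bonds arrive. From all this the forecaster expected a very high barrier, of the kind it would assign to an uncatalysed gas-phase rearrangement of many bonds.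

And the position of the saddle point? The forecaster thought that ring opening and the new carbonyl group would release much energy, and it thought that this would pull the transition state toward the reactants. It reasoned that the number of bonds in flux would counter that pull, so it guessed a central transition state.

And the two lengths? The forecaster expected H3 to be moving over but still to sit closer to C3, with C3-H3 stretched accordingly. It reasoned that ring opening should supply the driving force, so it expected C6-O5 to be substantially broken.

Now to the saddle point itself. Its geometry shows C6-H3 at 1.23 Å and C3-C6 at 1.99 Å and C3-H3 at 1.33 Å and C6-C4 at 1.83 Å and C6-O5 at 2.46 Å at the transition state. The guess that H3 would still sit closer to C3 does not hold: it sits closer to C6. A word on terms before we count bonds: by bond order is meant the Wiberg bond order in the IAO basis, by charge the IAO charge, at B3LYP-D3(BJ)/def2-SVP on the data set's geometries. How much of each old bond remains? Around the migrating hydrogen the calculation gives a bond order of 0.38 for C3-H3 at the transition state and a bond order of 0.48 for C6-H3. For the new carbon-carbon contact it gives a bond order of 0.43 for C3-C6. On the two ring bonds at C6: the bond order of C6-C4 at the transition state, 0.58, is larger than that of C6-O5, 0.14. The carbonyl in the making shows a bond order of 1.47 for C4-O5 at the transition state. On the ring oxygen's bond and the hydrogen's old bond: C6-O5 is further along than C3-H3 at the transition state. Over the whole set, on average the several forming and breaking bonds stand at 56% of their change in bond order at the transition state.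

Next the energies, and you need the convention for them: what follows is electronic energy at B3LYP-D3/TZVP in the gas phase wherever nothing else is named, with each barrier counted from the separate reactants, each as the data set optimised it on its own. The saddle point and the energies, at B3LYP-D3/TZVP, come from the RGD1 data set, which assigned the saddle point to this reaction with a trained classifier and reports no path followed from it at a DFT level; ours, on the data set's geometries, are the bond orders and charges, at B3LYP-D3(BJ)/def2-SVP. How high is the climb? The calculation gives a barrier of 71.0 kcal/mol in electronic energy at B3LYP-D3/TZVP in the gas phase (above the separate reactants, each as the data set optimised it on its own). Between the two sides it gives a reaction energy of -37.1 kcal/mol in electronic energy at B3LYP-D3/TZVP in the gas phase (between the molecules of the two sides, each as the data set optimised it on its own). For the way back it gives a reverse barrier of 108.0 kcal/mol in electronic energy at B3LYP-D3/TZVP in the gas phase (above the separate products, each as the data set optimised it on its own).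

Now go through the items one by one. On the barrier: the blind forecast of 72.0 kcal/mol for the barrier in electronic energy at B3LYP-D3/TZVP in the gas phase (above the separate reactants, each as the data set optimised it on its own) lies 1.0 kcal/mol over the calculated value and counts as a hit. On the position of the saddle point: the blind forecast that the transition state would be central holds: the saddle point is central. On the bond from C3 to the migrating hydrogen: the blind forecast of 1.35 Å for C3-H3 at the transition state is 0.02 Å longer than the calculated value and counts as a hit. On the ring bond from C6 to oxygen: the forecast of 2.00 Å for C6-O5 is 0.46 Å shorter than the calculated value.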